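For the step `Fc1ccc([N:3]=[N+:8]=[N-:5])cc1.CO/[CH:4]=[CH:2]/C=O>>CO[C@H:4]1[N:5]=[N:8][N:3](c2ccc(F)cc2)[C@@H:2]1C=O`, what does "the barrier" mean, and which numbers can stand for its one saddle point?

Two bonds form, N3-C2 and N5-C4, and as drawn no bond breaks. C2-C4 drops to a single bond, and N3-N8 drops to a single bond. N3 is the azide nitrogen that carries the fluorophenyl ring, N5 is the terminal nitrogen, and N8 stands between them. C2 bears the aldehyde group and C4 bears the methoxy group. The two ends of the azide chain join the two ends of the alkene, so a ring of five atoms closes through C2, C4, N5, N8 and N3.

The step drawn here, read from left to right, is a 1,3-dipolar cycloaddition of an azide to an alkene.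

Three questions are open. How high is the saddle point? In which kind of energy is that height given? From which starting point is it counted?

For the home value of this answer, unless something else is named, barriers are counted from the separated molecules and given in electronic energy, in the gas phase, at ωB97M-V/def2-TZVP//B3LYP-D3(BJ)/def2-SVP. The calculation places the saddle point at a 24.4 kcal/mol barrier above the separated molecules, in electronic energy at ωB97M-V/def2-TZVP//B3LYP-D3(BJ)/def2-SVP in the gas phase.

Now the starting point stays put and the kind of energy changes, one term at a time. Zero-point energy comes next, with a 24.7 kcal/mol barrier above the separated molecules, in electronic energy with zero-point energy at ωB97M-V/def2-TZVP//B3LYP-D3(BJ)/def2-SVP in the gas phase. For enthalpy the answer is a 24.4 kcal/mol barrier above the separated molecules, in enthalpy at ωB97M-V/def2-TZVP//B3LYP-D3(BJ)/def2-SVP in the gas phase. Free energy enters with a 37.4 kcal/mol barrier above the separated molecules, in free energy (harmonic, 1 atm) at ωB97M-V/def2-TZVP//B3LYP-D3(BJ)/def2-SVP in the gas phase. The low modes can be handled in another way, and that treatment gives a 38.4 kcal/mol barrier above the separated molecules, in free energy (low modes after Grimme, 1 atm) at ωB97M-V/def2-TZVP//B3LYP-D3(BJ)/def2-SVP in the gas phase.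

The standard state of a free energy for dissolved molecules is the reference concentration at which each species is counted. On the molar footing, the harmonic treatment gives a 35.5 kcal/mol barrier above the separated molecules, in free energy (harmonic, 1 M) at ωB97M-V/def2-TZVP//B3LYP-D3(BJ)/def2-SVP in the gas phase. The treatment of the low modes on that footing gives a 36.5 kcal/mol barrier above the separated molecules, in free energy (low modes after Grimme, 1 M) at ωB97M-V/def2-TZVP//B3LYP-D3(BJ)/def2-SVP in the gas phase.

The remaining question is the starting point of the count. Two partners offer two zeros: the separated molecules, and the complex that they form. How far apart do these two zeros lie? Counted from the complex of the two partners the barrier in electronic energy at B3LYP-D3(BJ)/def2-SVP in the gas phase is 5.3 kcal/mol higher than counted from the separated molecules. The depth of the complex is no sharp number here: in a double-zeta basis close partners borrow each other's basis functions, and that lowers both the complex and the transition state by a few kcal/mol against the separated molecules.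

The calculation also has a 27.7 kcal/mol barrier above the complex of the two partners, in electronic energy at ωB97M-V/def2-TZVP//B3LYP-D3(BJ)/def2-SVP in the gas phase. The enthalpy from that zero is a 26.7 kcal/mol barrier above the complex of the two partners, in enthalpy at ωB97M-V/def2-TZVP//B3LYP-D3(BJ)/def2-SVP in the gas phase. The free energy with the low modes treated separately stands at a 29.5 kcal/mol barrier above the complex of the two partners, in free energy (low modes after Grimme, 1 atm) at ωB97M-V/def2-TZVP//B3LYP-D3(BJ)/def2-SVP in the gas phase.

Where does the step lead? It leads to the five-membered ring of `CO[C@H]1N=NN(c2ccc(F)cc2)[C@@H]1C=O`. The step shows a -11.3 kcal/mol reaction energy between the minima at the two ends of the path, in electronic energy at B3LYP-D3(BJ)/def2-SVP in the gas phase. The path shows a -17.9 kcal/mol reaction energy between the minima at the two ends of the path, in electronic energy at ωB97M-V/def2-TZVP//B3LYP-D3(BJ)/def2-SVP in the gas phase.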